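Which bonds are made and which are lost in the step `CCC(=O)c1ccc(/[C:3]([N:9]=[N+:7]=[N-:2])=[N:5]\C)cc1>>CCC(=O)c1ccc(-[c:3]2[n:9][n:7][n:2][n:5]2C)cc1`, and what stands on each side of it?

As drawn, from left to right, this step is an azide-tetrazole ring closure.

One bond has to be made, N5-N2, and no bond has to be broken. N5-N2 joins the imine nitrogen of the reactant to the terminal nitrogen of its azide group. The reactant is open-chain at C3: this carbon carries a benzene ring, the azide group through N9, and a double bond to N5. The azide group is the chain N9, N7, N2, with a formal positive charge on N7 and a formal negative charge on N2, and N2 has N7 as its one neighbour. N5 carries a methyl group beside its double bond to C3. The benzene ring holds a propanoyl group, a ketone, para to C3. The product is a tetrazole, a five-membered ring of one carbon and four nitrogen atoms: C3, N9, N7, N2 and N5, with no formal charges left. In this ring N5 has three neighbours, namely C3, N2 and the methyl carbon, and C3 has N5, N9 and the benzene ring. Written with localised bonds, the ring shows C3-N9 as a double bond and N5-C3 as a single bond. C3-N9 rises to a double bond. N5-C3 drops to a single bond, and so does N9-N7.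

Each reaction energy is taken between the reactant and the product, each at its lowest located minimum; the two levels differ in how the energy is computed, not in the structures: the geometries are those of B3LYP-D3(BJ)/def2-SVP; electronic energies in the gas phase are used throughout.

The reaction energy of this step is -17.9 kcal/mol at B3LYP/def2-SVP, -18.2 kcal/mol at B3LYP-D3(BJ)/def2-SVP: a shift of -0.3 kcal/mol.

Within the class, over 401 counted steps, the shift has a median of -0.8 kcal/mol, eight of ten from -1.2 kcal/mol to -0.3 kcal/mol; among those counted, this step lies at the upper end of that span.

As to a further step of the class, the class's rule gives that step's reaction energy at B3LYP-D3(BJ)/def2-SVP as the one at B3LYP/def2-SVP less 0.8 kcal/mol, usually to within 0.5 kcal/mol, that span's farthest reach from its median; that margin is on the change of level alone.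

On this step: -17.9 kcal/mol less 0.8 kcal/mol gives -18.7 kcal/mol; the value computed at B3LYP-D3(BJ)/def2-SVP is -18.2 kcal/mol, a gap of 0.5 kcal/mol, inside the margin.

How often such an estimate holds was counted on some computed cases of the class; for further cases it may hold less often.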